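What can be read off the drawings before any energy is known? The azide `CC(C)(C)[N:6]=[N+:9]=[N-:5]` carries a tert-butyl group on N6, while N5 at the other end of the three-nitrogen chain carries nothing. The alkene `COC[CH:8]=[CH2:4]` carries a methoxymethyl group on C8, and C4 is a plain methylene end. Each partner has one substituted and one bare reacting end, and there are two ways to pair them.

Which bonds does each pairing make? On the path with the substituted carbon at the substituted nitrogen, N6-C8 forms and N5-C4 forms, giving `COC[C@@H:8]1[CH2:4][N:5]=[N:9][N:6]1C(C)(C)C`. On the path with the substituted carbon at the terminal nitrogen, N6-C4 forms and N5-C8 forms, giving `COC[C@@H]1CN(C(C)(C)C)N=N1`. In either case the reacting atoms form a ring of five atoms at the transition state.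

What would one say from the structures alone? The forecaster reasoned that the alkene's occupied orbital and the azide's empty orbital would be the controlling pair. It reasoned that the empty orbital should be concentrated on the terminal nitrogen and that the occupied one should be largest on the unsubstituted carbon. The forecaster argued that joining these two atoms would give the best match. The forecaster thought that the tert-butyl group next to the methoxymethyl group would work against this pairing, but that the electronic preference would remain. The forecaster expected that the path with the substituted carbon at the substituted nitrogen would have the lower barrier.

A convention is needed before anything is weighed: energies are given in electronic energy at ωB97M-V/def2-TZVP//B3LYP-D3(BJ)/def2-SVP in the gas phase, unless something else is named, and a barrier is counted from the separated molecules. On the two barriers, the blind forecast that the substituted carbon at substituted nitrogen path would have the lower barrier does not hold: the barrier in electronic energy above the separated molecules at ωB97M-V/def2-TZVP//B3LYP-D3(BJ)/def2-SVP in the gas phase on the substituted carbon at substituted nitrogen path, 19.5 kcal/mol, and that on the substituted carbon at terminal nitrogen path, 19.8 kcal/mol, are about the same.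

How wide is the gap, stated by itself? In the calculation, the barrier in electronic energy above the separated molecules at ωB97M-V/def2-TZVP//B3LYP-D3(BJ)/def2-SVP in the gas phase of the substituted carbon at terminal nitrogen path and that of the substituted carbon at substituted nitrogen path lie 0.3 kcal/mol apart, which counts as about the same. As a verdict, the substituted carbon at substituted nitrogen path and the substituted carbon at terminal nitrogen path lie too close to name a winner.

What has to be known next is where each saddle point stands along the bond changes, and that needs a definition: by bond order is meant the Wiberg bond order in the IAO basis, at B3LYP-D3(BJ)/def2-SVP. For the position, the transition state is early in both paths. On the path with the substituted carbon at the substituted nitrogen, N6-C8 stands at 33% of its change in bond order at the transition state of the substituted carbon at substituted nitrogen path, and N5-C4 stands at 40% of its change in bond order. On the other path, N5-C8 and N6-C4 are about equally far along at the transition state of the substituted carbon at terminal nitrogen path. Set side by side, the mean share of their change in bond order that the two forming bonds have made at the transition state of the substituted carbon at substituted nitrogen path, 37%, and that at the transition state of the substituted carbon at terminal nitrogen path, 35%, are about the same. How evenly do all the changing bonds move? The computed answer is that the synchronicity at the transition state of the substituted carbon at terminal nitrogen path, 0.99, is larger than that at the transition state of the substituted carbon at substituted nitrogen path, 0.90.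

Do the products tell the paths apart? For the two rings, the reaction energy in electronic energy between the separate, relaxed molecules of the two sides at ωB97M-V/def2-TZVP//B3LYP-D3(BJ)/def2-SVP in the gas phase on the substituted carbon at substituted nitrogen path, -29.5 kcal/mol, and that on the substituted carbon at terminal nitrogen path, -30.0 kcal/mol, are about the same.

One question remains: how do the barriers look at the level of the geometries themselves? There, the barrier in electronic energy above the separated molecules at B3LYP-D3(BJ)/def2-SVP in the gas phase on the substituted carbon at terminal nitrogen path, 14.3 kcal/mol, is higher than that on the substituted carbon at substituted nitrogen path, 12.3 kcal/mol.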